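`C[C:2](=[O:3])[C:1](c1ccco1)=[C:9]=[O:4].[CH2:6]=[O:7]`

One change between the two reactions: the group on C1, 2-furyl in `CC(=O)C(=C=O)c1ccco1` and 1,3-dioxolan-2-yl in `CC(=O)C(=C=O)C1OCCO1`. Everything else stays put, and the other reactant in both cases is formaldehyde, `C=O`. Writing out the 2-furyl reaction for later: `C[C:2](=[O:3])[C:1](c1ccco1)=[C:9]=[O:4].[CH2:6]=[O:7]>>C[C:2]1=[C:1](c2ccco2)[C:9](=[O:4])[O:7][CH2:6][O:3]1`. The 1,3-dioxolan-2-yl reaction carries the same labels on its reacting atoms. Two bonds form, O3-C6 and C9-O7. C2-C1 rises to a double bond, and C1-C9, C2-O3 and C6-O7 drop to single bonds.

Where does the group sit relative to all this? C1 is in neither new bond. It is bonded to C9, an atom that gains a bond, and to C2, the carbon carrying O3. So the group stands on a neighbour of C9.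

Open points for me: what does swapping the group do to the barrier? What happens at each new bond at the transition state? Where does each reaction end?

What follows is electronic energy at ωB97M-V/def2-TZVP on geometries from B3LYP-D3(BJ)/def2-SVP in the gas phase wherever nothing else is named, with each barrier counted from the separated molecules. For this swap of groups, from the 1,3-dioxolan-2-yl member to the 2-furyl member the barrier in electronic energy above the separated molecules at ωB97M-V/def2-TZVP//B3LYP-D3(BJ)/def2-SVP in the gas phase goes down by 2.0 kcal/mol, from 5.7 kcal/mol to 3.7 kcal/mol.

C9 is the neighbour of C1, and C9-O7 is the bond to check next. In the optimised transition states, C9-O7 at the transition state of the 2-furyl member, 2.15 Å, is longer than that bond at the transition state of the 1,3-dioxolan-2-yl member, 2.10 Å. Then O3-C6, the bond on the C2 side. Here O3-C6 at the transition state of the 2-furyl member, 2.15 Å, is longer than that bond at the transition state of the 1,3-dioxolan-2-yl member, 2.07 Å. Inside the 2-furyl member, O3-C6 at the transition state of the 2-furyl member, 2.15 Å, and C9-O7, 2.15 Å, are about the same, while the 1,3-dioxolan-2-yl member shows O3-C6 at 2.07 Å and C9-O7 at 2.10 Å at the transition state of the 1,3-dioxolan-2-yl member.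

Bond orders are Wiberg bond orders in the IAO basis, at B3LYP-D3(BJ)/def2-SVP. How evenly do O3-C6 and C9-O7 form in each member? At the transition state of the 1,3-dioxolan-2-yl member, O3-C6 and C9-O7 are about equally far along, and at the transition state of the 2-furyl member, O3-C6 and C9-O7 are about equally far along. Side by side, the two members are about the same in the share of its change in bond order that O3-C6 has made and the share of its change in bond order that C9-O7 has made, all at the transition state. Along the path as a whole, the transition state is early in both members.

At the product end, the reaction energy in electronic energy between the separate, relaxed molecules of the two sides at ωB97M-V/def2-TZVP//B3LYP-D3(BJ)/def2-SVP in the gas phase for the 2-furyl member, -37.0 kcal/mol, is lower than that for the 1,3-dioxolan-2-yl member, -35.5 kcal/mol. For comparison, the barrier in electronic energy above the separated molecules at B3LYP-D3(BJ)/def2-SVP in the gas phase for the 1,3-dioxolan-2-yl member, 0.4 kcal/mol, and that for the 2-furyl member, 0.3 kcal/mol, are about the same.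

How does the barrier go with the O3-C6 distance at the transition state?

In this pair the lower barrier in electronic energy above the separated molecules at ωB97M-V/def2-TZVP//B3LYP-D3(BJ)/def2-SVP in the gas phase goes with the longer O3-C6 distance at the transition state.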